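`COC(=O)[N-:2]/[N+:1](C)=[N:4]/C.C[CH:5]=[CH2:7]>>COC(=O)[N:2]1[N:1](C)[N:4](C)[CH2:7][C@@H:5]1C`

`COC(=O)C[N-:2]/[N+:1](C)=[N:4]/C.C[CH:5]=[CH2:7]>>COC(=O)C[N:2]1[N:1](C)[N:4](C)[CH2:7][C@@H:5]1C`

The two reactions shown share their class: either one, taken from left to right as drawn, is a 1,3-dipolar cycloaddition of an azimine to an alkene.

The single change between the two structures is the group on N2: the methoxycarbonyl member carries a methoxycarbonyl group on that nitrogen, and the (methoxycarbonyl)methyl member carries a (methoxycarbonyl)methyl group. The left-hand side of each reaction holds two separate molecules. One is the azimine, an open chain of three nitrogens in the sequence N2, N1, N4, with a formal negative charge on N2, a formal positive charge on N1 and a double bond N4-N1. The other is the alkene, with its double bond C7-C5. The right-hand side holds one neutral molecule, a ring of five atoms running N2, N1, N4, C7, C5. Two bonds form: N4-C7 and N2-C5. No bond is gone entirely: N4-N1 drops to a single bond, and C7-C5 drops to a single bond. In the methoxycarbonyl member, the carbonyl carbon of the group stands directly on N2, an atom that gains a new bond. In the (methoxycarbonyl)methyl member, a methylene carbon stands on N2 and carries the ester group, which places the carbonyl carbon two bonds from N2. On the right-hand side, each group stands on the same atom, N2, now a ring nitrogen bonded to N1 and C5.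

Both reaction energies are defined alike: the difference between the separate, relaxed molecules of the two sides, with the left-hand side subtracted; only the level changes; the reaction energies stay electronic and in the gas phase; lower means more negative or less positive, and a lower member is named only where the two differ by more than 1.0 kcal/mol; the same structures, those optimised at B3LYP-D3(BJ)/def2-SVP, are used at both levels.

The methoxycarbonyl member's reaction energy at B3LYP-D3(BJ)/def2-SVP amounts to -41.7 kcal/mol, the (methoxycarbonyl)methyl member's to -32.5 kcal/mol: a difference of 9.2 kcal/mol, and the methoxycarbonyl member lies lower.

The reaction energies at B3LYP-D3(BJ)/def2-TZVP are -33.0 kcal/mol (the methoxycarbonyl member) and -23.5 kcal/mol (the (methoxycarbonyl)methyl member), so that the methoxycarbonyl member lies 9.5 kcal/mol lower.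

The difference, the (methoxycarbonyl)methyl member's reaction energy less the methoxycarbonyl member's, is itself a reaction energy: that of a formal exchange, the (methoxycarbonyl)methyl member's reaction run forwards and the methoxycarbonyl member's run backwards.

On going from B3LYP-D3(BJ)/def2-SVP to B3LYP-D3(BJ)/def2-TZVP the reaction energy of the methoxycarbonyl member shifts by +8.7 kcal/mol, the one of the (methoxycarbonyl)methyl member by +9.0 kcal/mol; the difference was +9.2 kcal/mol and becomes +9.5 kcal/mol: a change of 0.3 kcal/mol.

For 289 pairs from 214 reactions of the class, the median sizes are 10.1 kcal/mol for the shift of a reaction energy and 0.6 kcal/mol for the change of a difference; in eight pairs out of ten the change stays at 1.4 kcal/mol or less; ranking is possible at B3LYP-D3(BJ)/def2-SVP for 224 pairs: at B3LYP-D3(BJ)/def2-TZVP the ranking comes out the same in 201, opposite in 1, too close to call in 22; this pair was itself counted.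

In the case of one more pair from this class, the difference at B3LYP-D3(BJ)/def2-SVP is kept as the estimate at B3LYP-D3(BJ)/def2-TZVP, with 1.4 kcal/mol either way covering eight cases out of ten; the lower member stays the lower in 201 of 224 pairs that can be ranked; for a single reaction energy the median shift is 10.1 kcal/mol, two times the difference's 0.6 kcal/mol or more; the accuracy of either level is not what these counts test.

For this pair the rule is off by 0.3 kcal/mol, a miss within the 1.4 kcal/mol that covers eight pairs in ten; the ranking is the same both times: the methoxycarbonyl member lies lower at B3LYP-D3(BJ)/def2-SVP and at B3LYP-D3(BJ)/def2-TZVP.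

How often such an estimate holds was counted on some computed cases of the class; for further cases it may hold less often.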